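`CO/[C:7](=[N:2]\C)[N-:4][N+:3]#[C:1]C1CCCC1`

A cyclopentyl group sits on C1, a methyl group on N2 and a methoxy group on C7 in the reaction as drawn: `CO/[C:7](=[N:2]\C)[N-:4][N+:3]#[C:1]C1CCCC1>>CO[c:7]1[n:2](C)[c:1](C2CCCC2)[n:3][n:4]1`. The step drawn here, read from left to right, is a ring closure of an N-imidoyl nitrile imine to a 4H-1,2,4-triazole. The reactant, `C/[N:2]=[C:7](/[N-:4][N+:3]#[C:1]C1CCCC1)OC`, has an open chain of reacting atoms with two formal charges of opposite sign, minus on N4 and plus on N3. In this molecule N3 is joined to C1 by a triple bond, N4 is joined to C7 by a single bond, and C7 is joined to N2 by a double bond. C1 and N2 stand at the two ends of this chain and share no bond on the reactant side. The product, `CO[c:7]1[n:4][n:3][c:1](C2CCCC2)[n:2]1C`, contains a five-membered ring of three nitrogen atoms and two carbon atoms. The one new bond is C1-N2, which joins the two ends of the chain and closes the ring. No pair of bonded atoms comes apart in the drawing. With the ring of the product written in localised double bonds, C7-N2 drops to a single bond, N4-C7 rises to a double bond, and C1-N3, triple on the reactant side, drops to a double bond. On the product side, the formal charges on N3 and N4 are gone. Throughout this class one molecule becomes another; energies, geometries and harmonic frequencies alike come from B3LYP-D3(BJ)/def2-SVP, gas phase; both reaction energies are taken between the reactant and the product, each at its lowest located minimum, the reactant side's energy being taken off the product side's. In electronic energy the reaction energy is -50.1 kcal/mol, with zero-point energy -48.0 kcal/mol: this step's correction comes to +2.1 kcal/mol. Zero-point energy is what vibrations hold even at absolute zero, and the correction is its change from the reactant side to the product side; no molecule is gained or lost here, so the correction reflects stiffer or softer vibrations, not more or fewer of them. Class aside, over 17,607 computed steps in which one molecule becomes another, none larger than 26 non-hydrogen atoms, the median correction is 0.0 kcal/mol, four in five from -0.9 kcal/mol to +1.9 kcal/mol; for any such step of a class not counted here the rule by the count of molecules lets the electronic reaction energy stand as the estimate; margin 1.9 kcal/mol. Within the class, over 65 counted steps, the correction has its median at +2.4 kcal/mol; +2.1 kcal/mol to +2.7 kcal/mol holds four of five; the step told here stands at the lower end of that range. With the class known, add 2.4 kcal/mol to a further step's electronic reaction energy to get the one with zero-point energy, with a margin of 0.3 kcal/mol (how far that range reaches from its median: at least four in five of the counted steps stay within that margin); what the margin covers is the correction's spread, not the error of a reaction energy. Here the rule by the count of molecules leaves -50.1 kcal/mol as it stands, and the calculation gives -48.0 kcal/mol: a gap of 2.1 kcal/mol, outside that rule's margin of 1.9 kcal/mol. The class's rule on this step: -50.1 kcal/mol plus 2.4 kcal/mol gives -47.7 kcal/mol, which lies 0.3 kcal/mol from the computed -48.0 kcal/mol, inside the class's margin of 0.3 kcal/mol; the nearer estimate is the class's. This step's electronic reaction energy is better taken from ωB97M-V/def2-TZVP, which on the same geometries gives -57.1 kcal/mol.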